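What can be said from the drawing alone, and where does the drawing stop being any help? The reactant `[CH2:9]=[CH:1]C(=[OH+])[C:5](=[CH2:3])C(=O)OCC` is a cation. At its centre stands a protonated carbonyl group: a carbon whose oxygen carries a hydrogen and the formal positive charge. On one side of that carbon sits a vinyl group, in which C1 is double-bonded to the terminal methylene C9. On the other side sits C5, which carries the ethyl ester group and is double-bonded to a second terminal methylene, C3. Two carbon-carbon double bonds therefore flank the protonated carbonyl carbon, and their outer ends, C9 and C3, are the atoms that have to meet.

The product `CCOC(=O)C1=C(O)[CH+]CC1` holds a ring of five carbon atoms. With the labels in place, the change reads `CCOC(=O)[C:5](C(=[OH+])[CH:1]=[CH2:9])=[CH2:3]>>CCOC(=O)[C:5]1=C(O)[CH+:1][CH2:9][CH2:3]1`. One new bond is needed: C9-C3 forms. C9-C1 drops to a single bond, and C5-C3 drops to a single bond. As drawn, the product has a hydroxy group where the protonated carbonyl group stood. C5 now has its double bond to the carbon that bears this hydroxy group, and the formal positive charge stands on C1.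

That much is bookkeeping, and it covers only the two ends of the reaction. What has to be known about the stretch between them? How high is the climb? Where on the path does the transition state lie? In how many stages do the bonds change? The drawing is silent on all three, and each needs a number or a finding from the calculation.

A height is worth nothing until its reference is fixed, and here barriers are counted from the minimum at the reactant end of the path; unless something else is named they are given in electronic energy, in the gas phase, at B3LYP-D3(BJ)/def2-SVP. A claim about the progress of a bond needs a defined measure as well: bond orders are Wiberg bond orders in the IAO basis and charges are IAO charges.

The gap between C9 and C3 is the thing to watch. Where do these two atoms stand near the start of the stretch? In the calculation, at 2% of the stretch of the path in which the bonds change the electronic energy at B3LYP-D3(BJ)/def2-SVP in the gas phase is 8.9 kcal/mol above the minimum at the reactant end of the path, with C9-C3 at 2.63 Å (bond order 0.08).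

The next place to look is the saddle point, with the same pair of atoms in view. On the computed path, at 54% of that stretch the energy is 22.0 kcal/mol, with C9-C3 at 2.07 Å (bond order 0.46).

Where, then, does this saddle point lie, and can its position be stated in terms of the bonds? The calculation places it plainly: the transition state comes at 54% of the stretch of the path in which the bonds change, and judged by how far the bond changes have come, the transition state is central.

A sceptic still asks whether the path hides a pause somewhere along the way. On this the finding is that along the path the bonds change in one stage.

One number remains open, the height of the climb, and it deserves a second opinion from another method on the same geometry. The climb comes out as a 22.0 kcal/mol barrier in electronic energy above the minimum at the reactant end of the path at B3LYP-D3(BJ)/def2-SVP in the gas phase. Beside it stands a 21.9 kcal/mol barrier in electronic energy above the minimum at the reactant end of the path at ωB97M-V/def2-TZVP//B3LYP-D3(BJ)/def2-SVP in the gas phase.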